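A: How high is the barrier to turning the two ring systems of this molecule against each other?

B: Let us read the drawing first: `c1c[c:6]([c:9](-[c:10]2[cH:7]c3c(cc(N(C)C)cc3)n[c:3]2[NH2:1])[cH:2]c1)[O:8]C`. Two fused six-membered rings form a quinoline core, with a ring nitrogen in one half and a dimethylamino group on the benzo half. At C10 of the core sits a separate benzene ring, attached through its C9. The neural network potential OrbMol v2 gave the energies and geometries.

A: Which bond carries the motion, then?

B: The single link C9-C10 joins the two parts. No bond forms or breaks: this is the passage of two linked aromatic rings through one plane.

A: Which groups flank that link on each side?

B: Next to the axis, C2 bears a hydrogen, C6 bears a methoxy group, C7 bears a hydrogen and C3 bears an amino group.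

A: The drawing leaves the path open. Which atoms meet as the benzene ring swings through?

B: Going through the plane brings C6 past C7 and C2 past C3.

A: How far apart in angle do the two ring planes stand at the three points, start, saddle point and end?

B: At the transition state the angle between the two ring planes comes to 10°; it is about 70° at the start and about 60° at the end. The torsion C6-C9-C10-C3 is 168° at the saddle point.

A: Does the link itself or the angle at C10 give way along the path?

B: C9-C10 passes from 1.49 Å at the start to 1.50 Å at the saddle and to 1.49 Å at the end. At the transition state the angle C9-C10-C7 comes to 121°; it is 122° at the start and 122° at the end.

A: And how tight do the two edges get as they pass?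

B: Where C6 passes C7, the nearest approach is O8···H7 at 1.99 Å. On the edge where C2 faces C3, the closest contact at the saddle point is H2···H1 at 1.79 Å.

A: Now the energies you owe me. What scale do they sit on?

B: Barriers start from the first minimum, in gas-phase electronic energy, if nothing else is said. The passage takes a 13.8 kcal/mol barrier in electronic energy, alongside a free energy barrier of 15.4 kcal/mol at 298 K (low modes treated after Grimme). The barrier comes from a single initial conformer.

A: Where does the end stand against the start?

B: The end lies at 0.4 kcal/mol in electronic energy against the start, which counts as level. The free energy of the step at 298 K comes to 0.5 kcal/mol.

A: What level of theory did these energies aim at?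

B: The potential mimics ωB97M-V/def2-TZVPD.

A: The benzene ring has a second way round, with its edges swapped. Was that one followed as well?

B: Only this passage was computed, not the one that brings C6 past C3.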